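The bonds that have to be made and broken are read from the drawn reaction: `[N-:6]=[N+:9]=[O:8].COC[C:4](C)=[CH2:3]>>COC[C@:4]1(C)[N:6]=[N:9][O:8][CH2:3]1`. The step drawn here, read from left to right, is a 1,3-dipolar cycloaddition of nitrous oxide to an alkene. On the left stand nitrous oxide, `[N-:6]=[N+:9]=[O:8]`, a chain of three atoms, and the alkene `[CH2:3]=[C:4](C)COC`. The chain runs N6, N9, O8, with a formal negative charge on the terminal N6 and a formal positive charge on the central N9. In the alkene, C3 is a methylene end doubly bonded to C4, and C4 carries a methyl group and a methoxymethyl group. On the right stands one neutral molecule, `COC[C@@:4]1(C)[CH2:3][O:8][N:9]=[N:6]1`, a ring of five atoms. O8-C3 forms at the methylene end, and N6-C4 forms at the carbon that bears the two groups. C3-C4 drops to a single bond, and O8-N9 drops to a single bond. No bond breaks outright. C4 now bears four different substituents and is drawn with one configuration. The comparison is of electronic energies in the gas phase; reaction energies are differences between the separate, relaxed molecules of the two sides; the two levels differ in how the energy is computed, not in the structures: the geometries are those of B3LYP-D3(BJ)/def2-SVP. For this step the calculation gives a reaction energy of -10.8 kcal/mol at M06-2X/def2-TZVP and of -12.8 kcal/mol at ωB97M-V/def2-TZVP, a shift of -2.0 kcal/mol. Over 284 counted steps of this class, the shift has a median of -2.3 kcal/mol, eight of ten from -2.9 kcal/mol to -1.8 kcal/mol; among those counted, this step lies inside that span. For a further step of this class, its reaction energy at M06-2X/def2-TZVP less 2.3 kcal/mol stands for the one at ωB97M-V/def2-TZVP, give or take 0.6 kcal/mol (how far that span reaches from its median); what the margin covers is the shift's spread among the counted steps, not the error of either level. Applied to this step, the rule turns -10.8 kcal/mol into -13.1 kcal/mol (less 2.3 kcal/mol); at ωB97M-V/def2-TZVP the calculation gives -12.8 kcal/mol, 0.3 kcal/mol away, inside the margin; if the 2.3 kcal/mol is left out, the gap comes to 2.0 kcal/mol.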